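`FC(F)(F)c1ccc([N:7]=[N+:8]=[N-:1])cc1.C[C:5]#[C:9]Br>>C[c:5]1[n:7](-c2ccc(C(F)(F)F)cc2)[n:8][n:1][c:9]1Br`

`CC(C)(C)[N:7]=[N+:8]=[N-:1].C[C:5]#[C:9]Br>>CC(C)(C)[n:7]1[n:8][n:1][c:9](Br)[c:5]1C`

Each of the two reactions drawn here, read from left to right, is a 1,3-dipolar cycloaddition of an azide to an alkyne.

The single change between the two structures is the group on N7: a 4-(trifluoromethyl)phenyl group in the 4-(trifluoromethyl)phenyl member, a tert-butyl group in the tert-butyl member. In the 4-(trifluoromethyl)phenyl member, N7 is bonded to a carbon of a benzene ring, and the trifluoromethyl group stands on the ring carbon para to that one. In the tert-butyl member, N7 is bonded to a carbon that bears three methyl groups. One reactant of each member is an organic azide, a chain of three nitrogen atoms in the sequence N7, N8, N1, with a formal positive charge on N8 and a formal negative charge on N1. The other reactant, common to both members, is an alkyne: C5 and C9 share a triple bond, C5 bears a methyl group and C9 a bromine atom. Two bonds form in each reaction, N7-C5 and N1-C9, and no bond is drawn as breaking. The changed group sits directly on N7, an atom that gains a bond. Each product holds a ring of five atoms, N7, N8, N1, C9 and C5, in which the former triple bond C5-C9 is a ring bond. C5 keeps its methyl group, C9 its bromine atom and N7 the changed group, so the methyl group and the changed group stand on neighbouring ring atoms.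

A barrier means, for both members, the height above the separated molecules; the barriers are given in electronic energy, in the gas phase; each structure is the one optimised at B3LYP-D3(BJ)/def2-SVP, whatever the level of its energy; two barriers that lie 1.0 kcal/mol or less apart count as too close to call.

At M06-2X/def2-TZVP the calculation gives 24.8 kcal/mol for the 4-(trifluoromethyl)phenyl member and 26.0 kcal/mol for the tert-butyl member; the 4-(trifluoromethyl)phenyl member's is the lower by 1.2 kcal/mol.

At ωB97M-V/def2-TZVP, the 4-(trifluoromethyl)phenyl member has a barrier of 21.6 kcal/mol and the tert-butyl member one of 22.8 kcal/mol: the 4-(trifluoromethyl)phenyl member has the lower barrier, by 1.2 kcal/mol.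

The change from M06-2X/def2-TZVP to ωB97M-V/def2-TZVP moves the 4-(trifluoromethyl)phenyl member's barrier by -3.2 kcal/mol and the tert-butyl member's by -3.2 kcal/mol; the gap, the tert-butyl member's barrier less the 4-(trifluoromethyl)phenyl member's, stays at +1.2 kcal/mol: unchanged to the tenth.

For the 420 pairs counted in this class, which 327 reactions make up, 2.6 kcal/mol is the median size of a barrier's move and 0.1 kcal/mol that of a gap's; eight of ten gaps move by 0.3 kcal/mol or less; of the 229 pairs whose gap is called at M06-2X/def2-TZVP, the order at ωB97M-V/def2-TZVP is the same in 217, the reverse in none and too close to call in 12; the count takes in this pair too.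

As for a further pair of this class, the estimate of the gap at ωB97M-V/def2-TZVP is the gap at M06-2X/def2-TZVP, to within 0.3 kcal/mol in eight cases of ten; a barrier by itself moves by 2.6 kcal/mol in the median, at least twice as far as a gap (0.1 kcal/mol); how true either level is lies outside these numbers.

This pair's own move of the gap, 0.0 kcal/mol, lies within the 0.3 kcal/mol that covers eight cases of ten; the order of the two holds, with the 4-(trifluoromethyl)phenyl member the lower at M06-2X/def2-TZVP as at ωB97M-V/def2-TZVP.

How often such an estimate holds was counted on some computed cases of the class; for further cases it may hold less often.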